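The groups at the reacting atoms can be read off `C=C[N:9]=[N+:4]=[N-:7].C[C:1]#[C:3]c1ncco1>>C=C[n:9]1[n:4][n:7][c:3](-c2ncco2)[c:1]1C`. The azide `C=C[N:9]=[N+:4]=[N-:7]` carries a vinyl group on N9, the nitrogen at one end of its chain of three nitrogens; N4 in the middle bears a formal positive charge and N7 at the other end a formal negative charge. The alkyne `C[C:1]#[C:3]c1ncco1` has the triple bond C1-C3, with a methyl group on C1 and, on C3, an oxazole ring joined through the carbon between its nitrogen and its oxygen. As drawn, from left to right, this step is a 1,3-dipolar cycloaddition of an azide to an alkyne. Two bonds form: N9-C1 joins the vinyl-bearing end of the azide to the methyl-bearing alkyne carbon, and N7-C3 joins the negatively charged end of the azide to the oxazole-bearing alkyne carbon. The product `C=C[n:9]1[n:4][n:7][c:3](-c2ncco2)[c:1]1C` has a new five-membered triazole ring, made up of the three nitrogens, C1 and C3, and carries no formal charge on N4 or N7. Both barriers are electronic energies in the gas phase, counted from the complex of the two partners, on geometries from B3LYP-D3(BJ)/def2-SVP. From M06-2X/def2-TZVP to ωB97M-V/def2-TZVP this step's barrier goes from 29.0 kcal/mol to 26.4 kcal/mol: by -2.6 kcal/mol. Of its class 34 steps are computed alike: for them that move has a median of -2.3 kcal/mol, and eight of ten lie between -2.7 kcal/mol and -1.9 kcal/mol: this step lies inside that span. To estimate the barrier at ωB97M-V/def2-TZVP of a next step computed alike, take its barrier at M06-2X/def2-TZVP, add the median of the class and keep 0.4 kcal/mol as allowance; eight of ten or more of the counted steps lay inside. Two distances for this step: 2.6 kcal/mol between its barriers at M06-2X/def2-TZVP and at ωB97M-V/def2-TZVP as they stand, 0.3 kcal/mol once the median is added (26.7 kcal/mol): the latter is within the allowance. The 34 steps counted do not include this step.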